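`CC(C)/[CH:3]=[S+:9]/[O-:2].C[C:4](c1ccoc1)=[CH2:1]>>CC(C)[C@H:3]1[S:9][O:2][CH2:1][C@@:4]1(C)c1ccoc1`

`CC(C)/[CH:3]=[S+:9]/[O-:2].C[C:4](C1CC1)=[CH2:1]>>CC(C)[C@H:3]1[S:9][O:2][CH2:1][C@@:4]1(C)C1CC1`

The two reactions drawn here belong to one class: read from left to right, each is a 1,3-dipolar cycloaddition of a sulfine (a thiocarbonyl oxide) to an alkene.

The single change between the two structures lies in the alkene: the 3-furyl member carries a 3-furyl group on C4, where the cyclopropyl member carries a cyclopropyl group. The 3-furyl group is a five-membered ring of four carbons and one oxygen, bonded to C4 through a ring carbon that is not adjacent to that oxygen; the cyclopropyl group is a three-membered ring of carbon atoms, bonded to C4 through one of them. C4 is a reacting atom, so the changed group stands directly on an atom that gains a bond. Everything else is common to both members. The sulfine has an isopropyl group and a hydrogen on C3, which is doubly bonded to S9; S9 bears a formal positive charge and its oxygen, O2, a formal negative charge. The alkene has a terminal methylene carbon, C1, doubly bonded to C4, which also bears a methyl group. Two bonds form, C3-C4 and O2-C1. C3-S9 drops to a single bond, and C4-C1 drops to a single bond. Each product is neutral, with a saturated five-membered ring running through C3, S9, O2, C1 and C4, and with C3 and C4 as stereocentres; C4 holds the methyl group and the changed group.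

For either member a barrier is the height above the separated molecules; no structure is optimised anew for the other kind of energy: geometries and harmonic frequencies are those of B3LYP-D3(BJ)/def2-SVP; which barrier is the lower is said only for gaps over 1.0 kcal/mol; the level B3LYP-D3(BJ)/def2-SVP and the gas phase apply to every barrier here; zero-point-corrected means that the zero-point energy of the harmonic vibrations is added to the electronic energy. The 3-furyl member's barrier stands at 8.6 kcal/mol and the cyclopropyl member's at 11.5 kcal/mol in electronic energy: the 3-furyl member has the lower barrier, by 2.9 kcal/mol. The 3-furyl member comes to a barrier of 9.9 kcal/mol in the zero-point-corrected energy, the cyclopropyl member to one of 13.1 kcal/mol; the 3-furyl member's is the lower by 3.2 kcal/mol. The barriers move by +1.3 kcal/mol for the 3-furyl member and by +1.6 kcal/mol for the cyclopropyl member between electronic energy and the zero-point-corrected energy; with its sign, as the cyclopropyl member's barrier less the 3-furyl member's, the gap reads +2.9 kcal/mol and then +3.2 kcal/mol: a move of 0.3 kcal/mol. Across 436 counted pairs of 356 reactions in this class, the same change of the kind of energy moves a barrier by 1.5 kcal/mol in the median and a pair's gap by 0.1 kcal/mol, sizes without sign; eight of ten gaps move by 0.3 kcal/mol or less; the order that is called in electronic energy, in 297 pairs, stands in the zero-point-corrected energy in 288, is turned round in none and is too close to call in 9; this pair is among those counted. As for a further pair of this class, the estimate of the gap in the zero-point-corrected energy is the gap in electronic energy, to within 0.3 kcal/mol in eight cases of ten; a barrier by itself moves by 1.5 kcal/mol in the median, at least twice as far as a gap (0.1 kcal/mol); these numbers leave aside how near the harmonic treatment comes to the truth. Worked on this pair: a move of 0.3 kcal/mol, within the allowance of 0.3 kcal/mol; the 3-furyl member has the lower barrier in electronic energy and in the zero-point-corrected energy alike: the order holds.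

How often such an estimate holds was counted on some computed cases of the class; for further cases it may hold less often.

The def2-SVP basis is too small for the bonds of oxidised sulfur. B3LYP-D3(BJ)/def2-SVP puts the electronic barriers too low: on the same geometries ωB97M-V/def2-TZVP gives 20.7 kcal/mol for the 3-furyl member and 23.3 kcal/mol for the cyclopropyl member.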